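Read the reactant `C[C@@H:6](N)[N+:4](=C(N)N)[O-:1]` as drawn. C6 is a stereocentre that carries a methyl group, an amino group and a hydrogen, and it is bonded to N4. N4 bears a formal positive charge, holds O1 as a formally negative oxygen, and is doubly bonded to a carbon that carries two amino groups.

Now the product, `C[CH:6](N)[O:1][N:4]=C(N)N`. Here C6 is bonded to O1, while O1 and N4 are bonded to each other as in the reactant, and neither bears a formal charge. The double bond from N4 to the diamino carbon is drawn on both sides.

Which bonds have to change? Two of them. C6-O1 forms. C6-N4 breaks. C6, N4 and O1 are the three reacting atoms, so the transition state contains a ring of three atoms.

How close does C6 sit to its two neighbours in that ring? The calculation gives C6-O1 at 2.73 Å and C6-N4 at 2.63 Å at the transition state.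

How far has each bond come at those distances? A word on the measures is needed here: the charges are IAO charges and the bond orders are of Wiberg's kind, in the IAO basis, at B3LYP-D3(BJ)/def2-SVP on the data set's geometries. On that scale the calculation gives a C6-O1 bond order of 0.11 at the transition state and a C6-N4 bond order of 0.07. On how far each has come: C6-O1 has made 6% of its change in bond order, and C6-N4 has made 93% of its change in bond order. For the two bonds compared, at the transition state, C6-N4 is further along than C6-O1.

With both bond orders as they are, where does the charge sit in the three-membered ring? The calculation finds C6 with a charge of 0.17 e at the transition state, O1 with a charge of -0.64 e and N4 with a charge of -0.19 e.

Does the saddle point look like one side or the other? Averaging gives a single figure: on average the two forming and breaking bonds stand at 50% of their change in bond order. By that measure the transition state is central. The calculation also gives a synchronicity of 0.13 at the transition state.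

What does it cost to reach this arrangement? For every energy below, the level is B3LYP-D3/TZVP in the gas phase and the energies are given in electronic energy, unless something else is named; a barrier is counted from the reactant as the data set optimised it on its own. Bond orders and charges are ours, at B3LYP-D3(BJ)/def2-SVP on the geometries of the RGD1 data set; the energies are that set's own, at B3LYP-D3/TZVP; the set assigned the saddle point to this reaction with a trained classifier, and it reports no path followed from it at a DFT level. The calculation gives a barrier of 40.7 kcal/mol in electronic energy at B3LYP-D3/TZVP in the gas phase (above the reactant as the data set optimised it on its own).

How do the two sides compare? The calculation gives a reaction energy of -13.3 kcal/mol in electronic energy at B3LYP-D3/TZVP in the gas phase (between the molecules of the two sides, each as the data set optimised it on its own).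

And how high is the way back, with C6 returned from O1 to N4? For that direction the calculation gives a 54.0 kcal/mol reverse barrier in electronic energy at B3LYP-D3/TZVP in the gas phase (above the product as the data set optimised it on its own).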